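`CO[C:11]1=[CH:7][C@H:5]2[O:4][C:3](=O)[C@@H:6]1[C:2](Br)=[C:1]2C`

What happens to the barrier of this bridged lactone if the bromo group on C2 becomes a methylthio group?

Let us begin with the drawing, and take the bromo member as drawn: `CO[C:11]1=[CH:7][C@H:5]2[O:4][C:3](=O)[C@@H:6]1[C:2](Br)=[C:1]2C>>CO[c:11]1[cH:7][cH:5][c:1](C)[c:2](Br)[cH:6]1.O=[C:3]=[O:4]`. The methylthio member carries its group on the same carbon: `CO[C:11]1=[CH:7][C@H:5]2[O:4][C:3](=O)[C@@H:6]1[C:2](SC)=[C:1]2C`. Look at the six-membered carbon ring. C11 bears the methoxy group and is double-bonded to C7. C2 bears the group that varies and is double-bonded to C1, which bears a methyl group. C5 and C6 are the bridgeheads, and the bridge joining them runs through O4 and C3, with C3 the carbonyl carbon. The reaction breaks two bonds, C6-C3 and C5-O4. O4 and C3 leave as carbon dioxide, `O=[C:3]=[O:4]`, and the carbon ring ends up as the benzene ring of `CO[c:11]1[cH:7][cH:5][c:1](C)[c:2](Br)[cH:6]1`. C2 holds neither of the breaking bonds, and it is joined directly to C6, one end of C6-C3.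

From the structures one would expect the group on C2 to feel the shift of electrons as the two bonds break. The forecaster pictured positive charge developing at C2 or C6. The forecaster reasoned that the lone pairs of the methylthio group would donate strongly into such a charge. Bromine was thought to be inductively withdrawing and only a weak donor, and it should stabilise that charge less well. The forecaster concluded that the methylthio member would have the lower barrier, and it guessed a size for the gap between the two.

Unless something else is named, an energy here is an electronic energy at ωB97M-V/def2-TZVP on geometries from B3LYP-D3(BJ)/def2-SVP in the gas phase, and a barrier is counted from the reactant at its lowest located minimum. On the order of the two members, the blind forecast that the methylthio member would have the lower barrier holds: the barrier in electronic energy above the reactant at its lowest located minimum at ωB97M-V/def2-TZVP//B3LYP-D3(BJ)/def2-SVP in the gas phase for the methylthio member, 17.3 kcal/mol, is lower than that for the bromo member, 18.5 kcal/mol. As for the size of the gap, the blind forecast of 1.5 kcal/mol for the gap by which the methylthio member would lie below the other, both barriers taken in electronic energy above the reactant at its lowest located minimum at ωB97M-V/def2-TZVP//B3LYP-D3(BJ)/def2-SVP in the gas phase, came out 0.3 kcal/mol too large, which counts as a hit. Set side by side, the barrier in electronic energy above the reactant at its lowest located minimum at ωB97M-V/def2-TZVP//B3LYP-D3(BJ)/def2-SVP in the gas phase of the bromo member lies 1.2 kcal/mol above that of the methylthio member.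

Now to the transition states, one bond at a time. Bond orders are Wiberg bond orders in the IAO basis and charges are IAO charges, at B3LYP-D3(BJ)/def2-SVP. C6-C3 comes up next: this bond ends at C6, and C6 is the neighbour of C2. C6-C3 at the transition state of the bromo member, 1.71 Å, is longer than that bond at the transition state of the methylthio member, 1.67 Å. Now the other breaking bond, C5-O4, and the charges on the reacting atoms. The two members are about the same in the C5-O4 distance, the charge on C6, the charge on C5, the charge on O4 and the charge on C3, all at the transition state. Read the two breaking bonds against each other inside each member: C5-O4 is further along than C6-C3 at the transition state of the bromo member, and C5-O4 is further along than C6-C3 at the transition state of the methylthio member.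

Where on the path do these structures stand? The transition state is early in both members. And where does the step end? The reaction energy in electronic energy between the separate, relaxed molecules of the two sides at ωB97M-V/def2-TZVP//B3LYP-D3(BJ)/def2-SVP in the gas phase for the methylthio member, -38.5 kcal/mol, is higher than that for the bromo member, -40.4 kcal/mol. For comparison, the barrier in electronic energy above the reactant at its lowest located minimum at B3LYP-D3(BJ)/def2-SVP in the gas phase for the methylthio member, 12.1 kcal/mol, is lower than that for the bromo member, 13.7 kcal/mol.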